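Question: which bonds does this step make and which does it lose, and at which atoms? As drawn in `[CH:2]#[N+:8][NH-:7].C/[CH:1]=[CH:5]\C#N>>C[C@H:1]1[CH:2]=[N:8][NH:7][C@H:5]1C#N`, a methyl group sits on C1, a cyano group sits on C5, and C2 and N7 each carry one hydrogen. As drawn, from left to right, this step is a 1,3-dipolar cycloaddition of a nitrile imine to an alkene. On the left stand two molecules. One is a chain of three atoms: C2 is triple-bonded to N8, which bears a formal positive charge, and N8 is joined to N7, which bears a formal negative charge. The other is an open-chain nitrile whose double bond joins C1 and C5, with the methyl and cyano groups on the same side of it. On the right stands one neutral molecule, a ring of five atoms in the order C1, C2, N8, N7, C5. C2-C1 and N7-C5 are the two new bonds, and no bond breaks. C2-N8 drops to a double bond, and C1-C5 drops to a single bond. C1 and C5 are stereocentres in the product, each drawn with a fixed configuration. By reaction energy is meant the difference between the separate, relaxed molecules of the two sides; the comparison is of electronic energies in the gas phase; the geometries come from B3LYP-D3(BJ)/def2-SVP and stay the same at both levels. This step's reaction energy is -50.5 kcal/mol at B3LYP/def2-SVP and -56.2 kcal/mol at B3LYP-D3(BJ)/def2-SVP: a shift of -5.7 kcal/mol. For this class (323 counted steps), shifts run from -9.2 kcal/mol to -5.6 kcal/mol in eight cases of ten, with a median of -7.1 kcal/mol; this step, one of those counted, lies inside that span. For a further step of this class, the estimate of the reaction energy at B3LYP-D3(BJ)/def2-SVP is the value at B3LYP/def2-SVP less 7.1 kcal/mol, allowing 2.1 kcal/mol (how far that span reaches from its median); the margin is on the shift between the two levels alone, not on how accurate either level is. This step by the rule: -50.5 kcal/mol less 7.1 kcal/mol comes to -57.6 kcal/mol, against -56.2 kcal/mol at B3LYP-D3(BJ)/def2-SVP, a gap of 1.4 kcal/mol, inside the margin.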